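`C/[N+:4]([O-:5])=[CH:7]/c1cccs1.C/[CH:3]=[CH:8]\C=O`

Two bonds have to be made, C7-C3 and O5-C8, in this step: `C/[N+:4]([O-:5])=[CH:7]/c1cccs1.C/[CH:3]=[CH:8]\C=O>>C[N:4]1[O:5][C@@H:8](C=O)[C@@H:3](C)[C@@H:7]1c1cccs1`. The step drawn here, read from left to right, is a 1,3-dipolar cycloaddition of a nitrone to an alkene.

Reading the left side, partner by partner. In `C/[N+:4]([O-:5])=[CH:7]/c1cccs1`, N4 carries a methyl group and the positive formal charge, O5 is bonded to N4 and has the negative formal charge, and N4 is double-bonded to C7. C7 carries one hydrogen and a thiophene ring, attached through the ring carbon next to sulfur. In `C/[CH:3]=[CH:8]\C=O`, C3 and C8 share the double bond. C3 bears a methyl group, C8 bears the formyl group, and the two groups are drawn on the same side of that double bond.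

Now the right side. `C[C@@H:3]1[C@H:8](C=O)[O:5][N:4](C)[C@H:7]1c1cccs1` has a five-membered ring, and going round it gives N4, O5, C8, C3, C7, then back to N4. C7-C3 joins the carbon with the thiophene ring to the carbon with the methyl group. O5-C8 joins the oxygen to the carbon with the formyl group. C7-N4 drops to a single bond, C3-C8 drops to a single bond, and the two formal charges are gone from N4 and O5. C7, C3 and C8 are stereocentres in the drawn structure. The transition state studied here is endo, with the formyl group s-cis to the C3-C8 double bond.

Some conventions for these notes: the level is B3LYP-D3(BJ)/def2-SVP in the gas phase and the energies are given in electronic energy, unless something else is named; a barrier is counted from the complex of the two partners. Also, the bond orders are of Wiberg's kind, in the IAO basis.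

Start with the pairs C7 and C3, O5 and C8: at 2% of the stretch of the path in which the bonds change the electronic energy at B3LYP-D3(BJ)/def2-SVP in the gas phase is 7.4 kcal/mol above the complex of the two partners, with C7-C3 at 2.63 Å (bond order 0.06), O5-C8 at 2.57 Å (0.04).

How high is the barrier? The calculation gives a barrier in electronic energy above the complex of the two partners at B3LYP-D3(BJ)/def2-SVP in the gas phase that comes to 22.4 kcal/mol. Beside it stands a barrier in electronic energy above the complex of the two partners at ωB97M-V/def2-TZVP//B3LYP-D3(BJ)/def2-SVP in the gas phase that comes to 23.9 kcal/mol.

Where does the transition state lie? The transition state comes at 49% of the stretch of the path in which the bonds change. As for the bond orders, the two forming bonds have made 44% of their change in bond order at the transition state, on average: by that measure (under 40% early, over 60% late) it is central; where it lies on the way, in per cent of the stretch, is another measure.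

Which of the two new bonds has come further at the transition state? C7-C3 is further along than O5-C8 at the transition state.

Do C7-C3 and O5-C8 change together or one after the other? Along the path C7-C3 changes before O5-C8. In numbers, C7-C3 is half changed at 46% of the stretch of the path in which the bonds change, and O5-C8 is half changed at 65% of that stretch. The path runs in one stage.

Back to C7-C3 and O5-C8: at 100% of the stretch of the path in which the bonds change the electronic energy at B3LYP-D3(BJ)/def2-SVP in the gas phase is 3.9 kcal/mol above the complex of the two partners, with C7-C3 at 1.58 Å (bond order 0.93), O5-C8 at 1.52 Å (0.87). Mind that the point at 100% of that stretch is not the path's end: its energy stands 4.6 kcal/mol above the minimum at the product end of the path. Overall, the step has a reaction energy in electronic energy between the minima at the two ends of the path at B3LYP-D3(BJ)/def2-SVP in the gas phase that comes to -0.7 kcal/mol. This step's reaction energy is better taken from ωB97M-V/def2-TZVP, which on the same geometries gives -11.9 kcal/mol.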